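Let us put the reactant on the board, `CC[C:7](=[CH2:2])/[CH:1]=[CH:5]\[CH3:3]`, and read what sits where. C7 carries an ethyl group and the terminal methylene C2. C7 is also joined to C1, and C1 is doubly bonded to C5. C5 carries the methyl carbon C3, drawn cis across that double bond, and H3 is one of the hydrogens on C3. The product is `CC/[C:7]([CH3:2])=[CH:1]/[CH:5]=[CH2:3]`. In it the former H3 sits on C2, which has become a methyl group, and C3 has become a terminal methylene.

Now the bookkeeping. H3-C3 breaks and H3-C2 forms. C3-C5 rises to a double bond and so does C1-C7. C5-C1 drops to a single bond and so does C7-C2. The hydrogen goes from one end of the five-carbon chain to the other, and the two double bonds each move along by one position.

What would one expect from the drawings alone? The forecaster reasoned that this is a hydrogen shift across a conjugated diene, passing through a cyclic arrangement of the five carbons and the hydrogen. It reasoned that the breaking and the making of the two bonds to hydrogen would happen in one motion, so no intermediate was expected. The forecaster judged the substitution of the alkenes on the two sides to be alike, so the hydrogen should sit about midway between its two carbons at the top. The forecaster argued that the two ends are close to symmetric, so neither bond change should precede the other. For the barrier, the forecaster thought that the chain would have to give up some conjugation at the top, and that the ethyl group would bring no electronic help.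

Before we walk along the path we fix two conventions: bond orders are Wiberg bond orders in the IAO basis and charges are IAO charges. And for the heights, energies are given in electronic energy at B3LYP-D3(BJ)/def2-SVP in the gas phase, unless something else is named, and a barrier is counted from the minimum at the reactant end of the path.

We start on the reactant side and look at where H3 stands between its two carbons. 27% into the stretch of the path in which the bonds change, the electronic energy at B3LYP-D3(BJ)/def2-SVP in the gas phase stands at 22.8 kcal/mol above the minimum at the reactant end of the path; H3-C2 is 1.78 Å long (bond order 0.13), H3-C3 is 1.15 Å long (0.81).

Next we ask where the top is and how the hydrogen is shared there. In the calculation, the transition state lies at 50% of the stretch of the path in which the bonds change, and H3-C3 and H3-C2 are about equally far along at the transition state. On the location of the top, the blind forecast that the transition state would be central holds: judged by how far the bond changes have come, the transition state is central. The forecast that the two bonds would change together along the path holds: along the path H3-C3 and H3-C2 change together.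

How high is that top? The path's own summit amounts to a 32.6 kcal/mol barrier in electronic energy above the minimum at the reactant end of the path at B3LYP-D3(BJ)/def2-SVP in the gas phase. A single-point energy on the same geometries gives a 36.8 kcal/mol barrier in electronic energy above the minimum at the reactant end of the path at ωB97M-V/def2-TZVP//B3LYP-D3(BJ)/def2-SVP in the gas phase. Against the first of these values, the blind forecast of 35.0 kcal/mol for the barrier in electronic energy above the minimum at the reactant end of the path at B3LYP-D3(BJ)/def2-SVP in the gas phase came out 2.4 kcal/mol too high.

Now we go over to the product side and look again at the two distances from H3, close to the end of the stretch. 96% into the stretch of the path in which the bonds change, the electronic energy at B3LYP-D3(BJ)/def2-SVP in the gas phase stands at 13.3 kcal/mol above the minimum at the reactant end of the path; H3-C2 is 1.11 Å long (bond order 0.89), H3-C3 is 2.02 Å long (0.05).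

That leaves the form of the profile as a whole: the blind forecast that the path would run in one stage holds: the path runs in one stage.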